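Six reacting atoms form the ring at the saddle point of this step, `Br[c:6]1[cH:5][cH:9]o[cH:1]1.FC(F)[CH:7]=[O:4]>>FC(F)[C@@H:7]1[C@@H:9]2O[C@@H:1]([C:6](Br)=[CH:5]2)[O:4]1`: C9, C5, C6, C1, O4 and C7. That saddle point is exo.

I read the structures. In the five-membered ring, C1 and C9 flank the ring oxygen. C6 carries the bromine, and C5 stands between C6 and C9. C7 is the aldehyde carbon, with the difluoromethyl group on it, and O4 is its oxygen. C9-C7 forms. C1-O4 forms. C7-O4 drops to a single bond. C9-C5 and C6-C1 drop to single bonds. C5-C6 rises to a double bond.

As drawn, from left to right, this step is a hetero-Diels-Alder reaction of a diene with a heterodienophile.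

I fix the geometry now. The saddle point and the minima on both sides were optimised at B3LYP-D3(BJ)/def2-SVP, and every other level is a single point on those structures. How high is the barrier at each level? What is the reaction energy at each? How far does each barrier stand from the one at the geometry's own level?

Unless something else is named, barriers are counted from the separated molecules and given in electronic energy, in the gas phase, at B3LYP-D3(BJ)/def2-SVP.

I start at the geometry's own level. The calculation gives a barrier of 16.2 kcal/mol in electronic energy above the separated molecules at B3LYP-D3(BJ)/def2-SVP in the gas phase. I stay with that name for the next entry, which has a barrier of 20.8 kcal/mol in electronic energy above the separated molecules at B3LYP/6-31G(d)//B3LYP-D3(BJ)/def2-SVP in the gas phase. Now I turn to a pair with one name and two basis sets. The first of them yields a barrier of 12.5 kcal/mol in electronic energy above the separated molecules at PBE0-D3(BJ)/def2-SVP//B3LYP-D3(BJ)/def2-SVP in the gas phase. The second yields a barrier of 15.1 kcal/mol in electronic energy above the separated molecules at PBE0-D3(BJ)/def2-TZVP//B3LYP-D3(BJ)/def2-SVP in the gas phase. Two levels remain. One of them has a barrier of 18.1 kcal/mol in electronic energy above the separated molecules at ωB97X-D/def2-SVP//B3LYP-D3(BJ)/def2-SVP in the gas phase. The closing entry has a barrier of 19.2 kcal/mol in electronic energy above the separated molecules at M06-2X/def2-TZVP//B3LYP-D3(BJ)/def2-SVP in the gas phase.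

Now the two ends of the step, in the same order. I begin with a -3.4 kcal/mol reaction energy in electronic energy between the separate, relaxed molecules of the two sides at B3LYP-D3(BJ)/def2-SVP in the gas phase. Its companion by name has a 0.3 kcal/mol reaction energy in electronic energy between the separate, relaxed molecules of the two sides at B3LYP/6-31G(d)//B3LYP-D3(BJ)/def2-SVP in the gas phase. The pair comes next, with a -11.4 kcal/mol reaction energy in electronic energy between the separate, relaxed molecules of the two sides at PBE0-D3(BJ)/def2-SVP//B3LYP-D3(BJ)/def2-SVP in the gas phase. Its second member has a -8.3 kcal/mol reaction energy in electronic energy between the separate, relaxed molecules of the two sides at PBE0-D3(BJ)/def2-TZVP//B3LYP-D3(BJ)/def2-SVP in the gas phase. Then I note a -7.1 kcal/mol reaction energy in electronic energy between the separate, relaxed molecules of the two sides at ωB97X-D/def2-SVP//B3LYP-D3(BJ)/def2-SVP in the gas phase. The round closes with a -5.9 kcal/mol reaction energy in electronic energy between the separate, relaxed molecules of the two sides at M06-2X/def2-TZVP//B3LYP-D3(BJ)/def2-SVP in the gas phase.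

Only the shifts of the barrier are left, and I keep the order of levels. To begin, with B3LYP-D3(BJ)/def2-SVP as the reference, B3LYP/6-31G(d)//B3LYP-D3(BJ)/def2-SVP gives a barrier, counted from the separated molecules, that is 4.6 kcal/mol higher, in electronic energy in the gas phase. Next, with B3LYP-D3(BJ)/def2-SVP as the reference, PBE0-D3(BJ)/def2-SVP//B3LYP-D3(BJ)/def2-SVP gives a barrier, counted from the separated molecules, that is 3.7 kcal/mol lower, in electronic energy in the gas phase. For the second of the pair, with B3LYP-D3(BJ)/def2-SVP as the reference, PBE0-D3(BJ)/def2-TZVP//B3LYP-D3(BJ)/def2-SVP gives a barrier, counted from the separated molecules, that is 1.1 kcal/mol lower, in electronic energy in the gas phase. Then, with B3LYP-D3(BJ)/def2-SVP as the reference, ωB97X-D/def2-SVP//B3LYP-D3(BJ)/def2-SVP gives a barrier, counted from the separated molecules, that is 1.9 kcal/mol higher, in electronic energy in the gas phase. Finally, with B3LYP-D3(BJ)/def2-SVP as the reference, M06-2X/def2-TZVP//B3LYP-D3(BJ)/def2-SVP gives a barrier, counted from the separated molecules, that is 3.0 kcal/mol higher, in electronic energy in the gas phase.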